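The forecaster thought first of a thermal rearrangement of a diene whose two alkene ends are joined through a saturated bridge. The structures themselves say what has to happen. In `C[C@@:8](C(F)(F)C(F)(F)F)([CH2:4][CH:6]=[CH2:5])[CH:7]=[CH2:2]` the carbon C8 carries four carbon substituents: a methyl group, a pentafluoroethyl group, the vinyl group that begins at C7 and the allyl group that begins at C4. In the product `C/[C:8](C(F)(F)C(F)(F)F)=[CH:7]\[CH2:2][CH2:5][CH:6]=[CH2:4]` the bond C4-C8 is lost and a new bond C5-C2 joins the two former alkene termini. C6-C4 rises to a double bond and so does C8-C7. C5-C6 drops to a single bond, and C7-C2 drops to a single bond as well. C8 ends as one carbon of an alkene that bears three carbon substituents. The six reacting carbons form a ring of six atoms at the transition state, and the path treated here has that ring as a boat.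

The forecaster reasoned that six electrons would move around this ring in a single pericyclic event. It reasoned that a boat would set the two allyl-like fragments face to face, and it expected such an arrangement to cost more than a chair would. The barrier should therefore lie above the value that one would assign to a chair path of a simple hexadiene. The forecaster argued further that the substituents at C8 would encourage a more dissociative transition state, so that C4-C8 should be stretched further than the distance left between C5 and C2. The forecaster pictured C5 and C2 as unsubstituted terminal carbons that could approach each other more closely. In the forecaster's view the fluorinated group would add somewhat to the cost of the boat, while the conversion of C8 into an alkene carbon would give part of that cost back. The forecaster concluded that one bond well on its way to breaking and another only partly made should place the saddle point in the middle of the transformation.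

The geometry comes before the energy. The breaking bond starts from a C4-C8 distance of 1.57 Å at the reactant end of the path, and the optimised saddle point has a C4-C8 distance of 2.29 Å at the transition state. On this distance, the forecast of 2.30 Å for C4-C8 was 0.01 Å too long, which counts as a hit. The second question is how close the two termini have come. The same structure shows a C5-C2 distance of 2.30 Å, against a C5-C2 distance of 1.55 Å at the product end of the path. The blind forecast of 2.10 Å for C5-C2 at the transition state was 0.20 Å too short. Set side by side, C5-C2 at the transition state, 2.30 Å, and C4-C8, 2.29 Å, are about the same.

Distances alone do not tell how much bonding is left or already present, and for that the bond orders are needed; charges are IAO charges and bond orders are Wiberg bond orders in the IAO basis, at B3LYP-D3(BJ)/def2-SVP. The two sigma bonds carry a bond order of 0.35 for C4-C8 at the transition state and a bond order of 0.35 for C5-C2. Counted against their own end points, C4-C8 has made 63% of its change in bond order, whereas C5-C2 has made 35% of its change in bond order. Accordingly, along the path C5-C2 lags behind C4-C8, and along the path the bonds change in one stage. The four bonds of the two allyl-like fragments can be read in the same way. On the side of the allyl group the analysis assigns a bond order of 1.48 for C6-C4 at the transition state and a bond order of 1.50 for C5-C6. On the side of C8 it assigns a bond order of 1.40 for C8-C7 and a bond order of 1.51 for C7-C2. The overall measure of how evenly the changes proceed is a synchronicity of 0.71 at the transition state. For the pair of sigma bonds, the two forming and breaking bonds have made 49% of their change in bond order on average at the transition state. As to where the saddle point lies along the transformation, the blind forecast that the transition state would be central holds: the saddle point is central.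

What remains is the height of the boat path. The convention for the energies is this: barriers are counted from the minimum at the reactant end of the path; unless something else is named they are given in electronic energy, in the gas phase, at M06-2X/def2-TZVP//B3LYP-D3(BJ)/def2-SVP. The two minima are separated by a reaction energy in electronic energy between the minima at the two ends of the path at M06-2X/def2-TZVP//B3LYP-D3(BJ)/def2-SVP in the gas phase that comes to -2.3 kcal/mol. The climb to the saddle point comes out as a barrier of 41.7 kcal/mol in electronic energy above the minimum at the reactant end of the path at M06-2X/def2-TZVP//B3LYP-D3(BJ)/def2-SVP in the gas phase. Regarding this last quantity, the blind forecast of 37.0 kcal/mol for the barrier in electronic energy above the minimum at the reactant end of the path at M06-2X/def2-TZVP//B3LYP-D3(BJ)/def2-SVP in the gas phase was 4.7 kcal/mol too low.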